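`COC(=O)[C:4]1=[CH:1][C@H:6]2[C@H](C)[C@@H](C(F)(F)F)[C@@H:2]1[O:8][C:7]2=O`

Which bonds between the labelled atoms are lost and which are new in this step, and what sits at those atoms? As drawn, the methyl ester group sits on C4, C2 has the carbon bearing the trifluoromethyl group as its neighbour, and C6 has the carbon bearing the methyl group as its neighbour: `COC(=O)[C:4]1=[CH:1][C@H:6]2[C@H](C)[C@@H](C(F)(F)F)[C@@H:2]1[O:8][C:7]2=O>>COC(=O)[C:4]1=[CH:2][C@H](C(F)(F)F)[C@@H](C)[CH:6]=[CH:1]1.O=[C:7]=[O:8]`. As drawn, from left to right, this step is a retro-Diels-Alder loss of carbon dioxide from the bicyclic adduct of a 2-pyrone and an alkene.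

The reactant `COC(=O)[C:4]1=[CH:1][C@@H:6]2[C:7](=O)[O:8][C@H:2]1[C@H](C(F)(F)F)[C@H]2C` is a bicyclic lactone with C2 and C6 as its bridgeheads, each carrying one hydrogen. Three bridges join these two atoms: the alkene unit of C4 and C1, the two substituted saturated carbons, and the lactone unit of O8 and C7. Any two of the bridges close a six-membered ring. C2 holds O8 of the lactone, C6 holds its carbonyl carbon C7, and C7 also bears the carbonyl oxygen. C1 carries one hydrogen and C4 carries none. On the product side stand two molecules. The first, `COC(=O)[C:4]1=[CH:2][C@H](C(F)(F)F)[C@@H](C)[CH:6]=[CH:1]1`, is a cyclohexadiene, a single ring of six carbons. The second, `O=[C:7]=[O:8]`, is carbon dioxide, built from C7, O8 and the carbonyl oxygen. C6-C7 breaks, and C2-O8 breaks. C6-C1 rises to a double bond, and C4-C2 rises to a double bond. C1-C4 drops to a single bond, and it links the two new double bonds of the ring. O8-C7 rises to a double bond in the carbon dioxide.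

The comparison is of electronic energies in the gas phase; by reaction energy is meant the difference between the separate, relaxed molecules of the two sides; only the level of the energy changes: the geometries are those of B3LYP-D3(BJ)/def2-SVP. For this step the calculation gives a reaction energy of -3.0 kcal/mol at M06-2X/def2-TZVP and of -0.8 kcal/mol at ωB97M-V/def2-TZVP: a shift of +2.2 kcal/mol. In this class, with 384 steps counted, shifts run from +1.4 kcal/mol to +2.4 kcal/mol in eight cases of ten, with a median of +1.8 kcal/mol; among those counted, this step lies inside that span. On a further step of the class, add 1.8 kcal/mol to its reaction energy at M06-2X/def2-TZVP to estimate the one at ωB97M-V/def2-TZVP; the margin is 0.6 kcal/mol (how far the span above reaches from its median); such a margin covers the move from one level to the other and says nothing of the error left at the second. Worked on this step, -3.0 kcal/mol plus 1.8 kcal/mol makes -1.2 kcal/mol; at ωB97M-V/def2-TZVP the calculation gives -0.8 kcal/mol; the difference, 0.4 kcal/mol, is inside the margin.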